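Look at the drawing with me: `[CH:9]#[N+:2][S-:5].C=CC(=O)[CH:6]=[CH2:1]>>C=CC(=O)[C@@H:6]1[S:5][N:2]=[CH:9][CH2:1]1`. What sits on the reacting atoms? The partner on the left is a chain of three heavy atoms. C9 carries one hydrogen and a triple bond to N2, N2 bears a formal plus and is joined to S5, and S5 bears a formal minus. That hydrogen is the one substituent on the chain. The other partner is a ketone with a vinyl group on each side of the carbonyl carbon, and one of these vinyl groups is labelled. Its C6 stands directly on the carbonyl carbon and carries one hydrogen. Its C1 is the methylene end.

Which atoms meet? Read the product as drawn: C9 is now bonded to C1, and S5 is bonded to C6. So two bonds form, C9-C1 and S5-C6, and the two ends of the chain are tied to the two ends of one carbon-carbon double bond. Three atoms from one partner and two from the other make a five-membered ring, so you are looking at a cycloaddition. Note the direction: sulfur goes to the carbon on the carbonyl group, and the carbon with the hydrogen goes to the methylene end.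

What becomes of the multiple bonds? C1-C6 drops to a single bond. C9-N2 is triple as drawn on the left and double as drawn on the right, and the formal charges on N2 and S5 are gone from the product. And the rest of the ketone? The carbonyl group and the second vinyl group stand unchanged in the product, now on C6, which has four different neighbours: S5, C1, the carbonyl carbon and its hydrogen. In the transition state the carbonyl group is s-cis to the reacting double bond, C1-C6.

No structure was relaxed in a solvent: each number there rests on single points at the gas-phase geometries and is set against the gas phase; energies are electronic, at B3LYP-D3(BJ)/def2-SVP, the barrier counted from the complex of the two partners; 0.5 kcal/mol or less counts as about the same. For this step the calculation gives a barrier of 6.1 kcal/mol in the gas phase. The conductor-like model lowers the barrier by 0.4 kcal/mol in acetonitrile and lowers it by 0.1 kcal/mol in toluene: both count as about the same as in the gas phase. SMD lowers the barrier by 0.6 kcal/mol in acetonitrile and lowers it by 0.2 kcal/mol in toluene: the second counts as about the same as in the gas phase. Which of the two continuum models is used, the conductor-like one or SMD, moves the barrier by no more than 0.5 kcal/mol for either solvent. By charge is meant the IAO charge. The labelled atoms are the hydrogen-bearing carbon C9, the nitrogen N2 and the sulfur S5 of the chain, with the vinyl carbons C1 and C6 of the ketone, and the bonds that change at them are C9-C1 and S5-C6, which form, C1-C6, which drops to a single bond, and C9-N2, triple as drawn in the reactant and double as drawn in the product. Signs aside, the labelled atoms bear about as much charge at the transition state as at the reactant end of the path. Take 100 steps computed alike whose labelled atoms bear about as much charge, signs aside, at the transition state: acetonitrile in the conductor-like model lowers the barrier in 47 of them, leaves it about the same in 35 and raises it in 18; this step is among the 35 with about the same barrier; in SMD acetonitrile lowers this step's barrier.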